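Question: what does the step `Fc1c(F)c(F)c([C@@H:1]2O[CH2:3][CH:7]=[CH:9]2)c(F)c1F>>Fc1c(F)c(F)c(-[c:1]2o[cH:3][cH:7][cH:9]2)c(F)c1F.[H][H]` do to its bonds, and where does its barrier stand among the steps of its class?

In the reactant `Fc1c(F)c(F)c([C@H:1]2[CH:9]=[CH:7][CH2:3]O2)c(F)c1F`, the carbon C1 carries a pentafluorophenyl group and the hydrogen H1, and it is bonded to the ring oxygen and to the alkene carbon C9. The carbon C3 on the other side of that oxygen is a methylene carbon: it carries H3 and a second hydrogen, and it is bonded to the alkene carbon C7. The step drawn here, read from left to right, is a loss of dihydrogen from a five-membered ring (a 1,4-elimination across the ring). The ring of the reactant holds one oxygen and four carbons, and its sole double bond joins C7 to C9. C1 is a stereocentre as drawn.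

Two bonds break, H1-C1 and C3-H3. The hydrogens H1 and H3 join in the new bond H1-H3 and leave as the dihydrogen molecule `[H][H]`. Within the ring, C9-C7 drops to a single bond, C1-C9 rises to a double bond and C7-C3 rises to a double bond. The product `Fc1c(F)c(F)c(-[c:1]2[cH:9][cH:7][cH:3]o2)c(F)c1F` has a furan ring with two double bonds, and the stereocentre is gone. C1 now bears the pentafluorophenyl group as its one substituent, and C3 bears a single hydrogen.

On geometries from B3LYP-D3(BJ)/def2-SVP throughout: electronic energies in the gas phase, with barriers from the reactant at its lowest located minimum. 56.5 kcal/mol at M06-2X/def2-TZVP, 55.2 kcal/mol at ωB97M-V/def2-TZVP: this step's barrier moves by -1.3 kcal/mol between the two. That move has a median of -1.1 kcal/mol in its class (266 steps computed alike) and runs from -1.7 kcal/mol to -0.9 kcal/mol in eight of ten: this step lies inside that span. For a next step computed alike expect the barrier at ωB97M-V/def2-TZVP within 0.6 kcal/mol of its barrier at M06-2X/def2-TZVP plus the class's median: no fewer than eight of ten counted steps lay within the allowance. 1.3 kcal/mol is this step's miss with nothing added, 0.2 kcal/mol its miss with the median added (56.5 kcal/mol gives 55.4 kcal/mol, against 55.2 kcal/mol at ωB97M-V/def2-TZVP); the second is within the allowance. This step belongs to the 266 steps counted.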